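Diazomethane, `[CH2:2]=[N+:3]=[N-:5]`, has two hydrogens on its carbon end C2, which is bonded to the central nitrogen N3, and the terminal nitrogen N5 bears no substituent. The alkyne `CC(=O)c1ccc([C:9]#[C:1]C)cc1` has a methyl group on C1 and a para-acetylphenyl group on C9, with the acetyl group on the ring position opposite the alkyne. Neither alkyne carbon bears a hydrogen, and the two carbons carry different groups. Two orientations of the dipole are open.

Path 1 joins C2 to C1 and N5 to C9: `[CH2:2]=[N+:3]=[N-:5].CC(=O)c1ccc([C:9]#[C:1]C)cc1>>CC(=O)c1ccc([C:9]2=[C:1](C)[CH2:2][N:3]=[N:5]2)cc1`. In its product the methyl-bearing carbon sits next to the methylene group of the ring, and the aryl-bearing carbon is bonded to nitrogen. Path 2 joins C2 to C9 and N5 to C1: `[CH2:2]=[N+:3]=[N-:5].CC(=O)c1ccc([C:9]#[C:1]C)cc1>>CC(=O)c1ccc([C:9]2=[C:1](C)[N:5]=[N:3][CH2:2]2)cc1`. In its product the aryl-bearing carbon sits next to the methylene group, and the methyl-bearing carbon is bonded to nitrogen. Each path forms two bonds and closes a five-membered ring of C2, N3, N5, C1 and C9. On each path C2-N3 drops to a single bond, and the triple bond between C1 and C9 ends as a ring double bond. The two products are isomers, and the acetyl and methyl groups stay as drawn.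

The forecaster reasoned that diazomethane would react through a filled orbital concentrated on C2. It reasoned that N5 would be the less nucleophilic end. The forecaster thought that the acetyl group would draw electron density out of the triple bond through the ring. It thought that this pull would enlarge the empty-orbital coefficient on the carbon remote from the aryl group. Polarity should then pair C2 with C1 and N5 with C9. The forecaster argued that the aryl group would take up much more room than the methyl group. It judged that the carbon end of the dipole would be the more demanding partner on approach. Path 2 would force that end against the aryl ring and would also work against the orbital polarization. The forecaster thought that an aryl group on the carbon bonded to nitrogen would add a little stabilization through conjugation. The forecaster expected that path 1 would have the lower barrier.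

The setting, unless another is named: electronic energy, ωB97M-V/def2-TZVP//B3LYP-D3(BJ)/def2-SVP, the gas phase, with a barrier measured from the complex of the two partners. For the two barriers, the blind forecast that path 1 would have the lower barrier does not hold: the barrier in electronic energy above the complex of the two partners at ωB97M-V/def2-TZVP//B3LYP-D3(BJ)/def2-SVP in the gas phase on path 1, 22.2 kcal/mol, and that on path 2, 22.1 kcal/mol, are about the same.

At each transition state the reacting atoms form a ring of five atoms, and the two new bonds can be followed there. Bond orders are Wiberg bond orders in the IAO basis and charges are IAO charges, at B3LYP-D3(BJ)/def2-SVP. On the first path, C2-C1 has covered 34% of the way to its product bond order at the transition state of path 1, and N5-C9 has covered 17% of the way to its product bond order. C2-C1 is further along than N5-C9 at the transition state of path 1. The second path has its own pair of values: C2-C9 has covered 29% of the way to its product bond order at the transition state of path 2, and N5-C1 has covered 24% of the way to its product bond order. Where do the saddle points stand along the paths? The transition state is early in both paths.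

The charges at the transition states set the two orientations side by side. On the methylene carbon, the charge on C2 at the transition state of path 1, -0.28 e, and that at the transition state of path 2, -0.28 e, are about the same. On the terminal nitrogen, the charge on N5 at the transition state of path 1, -0.07 e, is more positive than that at the transition state of path 2, -0.10 e. The alkyne carbons of path 1 carry -0.04 e on C1 at the transition state of path 1 and -0.10 e on C9. Those of path 2 carry -0.09 e on C9 at the transition state of path 2 and -0.04 e on C1.

The gap between the two saddle points comes next: the barrier in electronic energy above the complex of the two partners at ωB97M-V/def2-TZVP//B3LYP-D3(BJ)/def2-SVP in the gas phase of path 2 and that of path 1 lie 0.1 kcal/mol apart, which counts as about the same. Path 2 and path 1 lie too close to name a winner. The method behind the geometries supplies a second pair of barriers. Path 1 has a barrier of 19.6 kcal/mol in electronic energy above the complex of the two partners at B3LYP-D3(BJ)/def2-SVP in the gas phase on path 1. Path 2 has a barrier of 20.7 kcal/mol in electronic energy above the complex of the two partners at B3LYP-D3(BJ)/def2-SVP in the gas phase on path 2. The two ring products remain as the last question. The reaction energy in electronic energy between the minima at the two ends of the path at ωB97M-V/def2-TZVP//B3LYP-D3(BJ)/def2-SVP in the gas phase on path 1, -51.4 kcal/mol, and that on path 2, -51.9 kcal/mol, are about the same.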